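`COC(=O)c1ccc(C[CH2:1][C:7](=O)[CH:9]=[N+:4]=[N-:2])cc1`

A: Start at the carbonyl carbon C7 in `COC(=O)c1ccc(C[CH2:1][C:7](=O)[CH:9]=[N+:4]=[N-:2])cc1>>COC(=O)c1ccc(C[CH2:1][CH:9]=[C:7]=O)cc1.[N:4]#[N:2]`. It carries the methylene carbon C1 on one side and C9 on the other, and C9 bears one hydrogen and the diazo group, N4 and N2. Beyond C1 come a second methylene and a benzene ring with an ester group at its far end.

B: Which bonds change as drawn?

A: C1-C9 forms, while C1-C7 and C9-N4 break. In the product C7 stands between C9 and the oxygen, and N4 leaves with N2 as dinitrogen. As drawn, from left to right, this step is a Wolff rearrangement.

B: What would one expect of the climb from the structures alone?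

A: The forecaster reasoned that the carbonyl on C7 would stabilize the diazo reactant by conjugation. It thought that this would make the reactant reluctant to lose dinitrogen. The forecaster expected breaking C9-N4 to cost energy that the new C1-C9 bond and the ketene carbon-carbon double bond would pay back.

B: And the overall energy of the step?

A: The forecaster reasoned that the triple bond of dinitrogen would carry the step downhill. It thought the ketene would bring no special stability of its own.

B: On what footing do the figures stand?

A: The level is ωB97M-V/def2-TZVP//B3LYP-D3(BJ)/def2-SVP in the gas phase and the energies are given in electronic energy, unless something else is named; a barrier is counted from the reactant at its lowest located minimum.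

B: How high is the saddle point, then?

A: The calculation finds a barrier in electronic energy above the reactant at its lowest located minimum at ωB97M-V/def2-TZVP//B3LYP-D3(BJ)/def2-SVP in the gas phase that comes to 35.1 kcal/mol. On the height of that climb, the blind forecast of 28.0 kcal/mol for the barrier in electronic energy above the reactant at its lowest located minimum at ωB97M-V/def2-TZVP//B3LYP-D3(BJ)/def2-SVP in the gas phase was 7.1 kcal/mol too low.

B: Bare electronic energy is one choice. What comes next?

A: Zero-point energy enters, and the step has a barrier in electronic energy with zero-point energy above the reactant at its lowest located minimum at ωB97M-V/def2-TZVP//B3LYP-D3(BJ)/def2-SVP in the gas phase that comes to 31.7 kcal/mol.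

B: Enthalpy?

A: That count gives a barrier in enthalpy above the reactant at its lowest located minimum at ωB97M-V/def2-TZVP//B3LYP-D3(BJ)/def2-SVP in the gas phase that comes to 32.2 kcal/mol.

B: Free energy?

A: Here the step has a barrier in free energy (harmonic, 1 atm) above the reactant at its lowest located minimum at ωB97M-V/def2-TZVP//B3LYP-D3(BJ)/def2-SVP in the gas phase that comes to 31.3 kcal/mol.

B: What does the treatment of low modes after Grimme do?

A: Each vibration's entropy is taken between that of a harmonic oscillator and that of a free rotor, the softer the vibration the closer to the rotor, while all other terms stay harmonic. With it the step has a barrier in free energy (low modes after Grimme, 1 atm) above the reactant at its lowest located minimum at ωB97M-V/def2-TZVP//B3LYP-D3(BJ)/def2-SVP in the gas phase that comes to 31.3 kcal/mol.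

B: And the standard state?

A: In the harmonic treatment, the new standard state brings a barrier in free energy (harmonic, 1 M) above the reactant at its lowest located minimum at ωB97M-V/def2-TZVP//B3LYP-D3(BJ)/def2-SVP in the gas phase that comes to 31.3 kcal/mol. With the Grimme treatment it brings a barrier in free energy (low modes after Grimme, 1 M) above the reactant at its lowest located minimum at ωB97M-V/def2-TZVP//B3LYP-D3(BJ)/def2-SVP in the gas phase that comes to 31.3 kcal/mol.

B: Can the count start elsewhere?

A: The minimum at the reactant end of the path is a zero of its own, and from there the calculation has a barrier in electronic energy above the minimum at the reactant end of the path at ωB97M-V/def2-TZVP//B3LYP-D3(BJ)/def2-SVP in the gas phase that comes to 35.1 kcal/mol.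

B: Where does the step lead?

A: The step shows a reaction energy of -22.7 kcal/mol in electronic energy between the minima at the two ends of the path at B3LYP-D3(BJ)/def2-SVP in the gas phase. It also shows a reaction energy of -32.7 kcal/mol in electronic energy between the minima at the two ends of the path at ωB97M-V/def2-TZVP//B3LYP-D3(BJ)/def2-SVP in the gas phase. The calculation adds a reaction energy of -31.8 kcal/mol in electronic energy between the separate, relaxed molecules of the two sides at ωB97M-V/def2-TZVP//B3LYP-D3(BJ)/def2-SVP in the gas phase. The blind forecast of -38.0 kcal/mol for the reaction energy in electronic energy between the separate, relaxed molecules of the two sides at ωB97M-V/def2-TZVP//B3LYP-D3(BJ)/def2-SVP in the gas phase was 6.2 kcal/mol too low.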